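Question: for the rearrangement `CCC(=O)[C@@H:7]([C:9]#[CH:3])[O:1][CH:5]=[CH2:6]>>CCC(=O)[CH:7]=[C:9]=[CH:3][CH2:6][CH:5]=[O:1]`, follow the bonds along the computed path, say where the transition state lies, and give the barrier.

Begin at the reactant end, with `CCC(=O)[C@@H:7]([C:9]#[CH:3])[O:1][CH:5]=[CH2:6]` as drawn. C7 is the carbon that carries the ethyl ketone group. It also carries the alkyne carbon C9, which is triply bonded to the terminal carbon C3, and the ether oxygen O1. O1 is bonded to C5, and C5 is doubly bonded to the methylene end C6. Counting from C3 through C9, C7, O1 and C5 to C6 gives a chain of six atoms, and its two ends, C3 and C6, are unbonded in the reactant.

The product `CCC(=O)[CH:7]=[C:9]=[CH:3][CH2:6][CH:5]=[O:1]` tells which bonds must change. C6-C3 forms. O1-C7 breaks. C5-O1 rises to a double bond, which makes an aldehyde group. C7-C9 rises to a double bond, and C9-C3 drops to a double bond, so C7, C9 and C3 become an allene. C6-C5 drops to a single bond. At the transition state the reacting atoms form a ring of six atoms, with the ketone carbonyl group s-cis to the forming C7-C9 double bond.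

Three things are open. How do the lengths of C6-C3 and O1-C7 stand at chosen points of the path, and what is the energy there? Where in the stretch does the transition state lie? How high is the barrier?

Two conventions come ahead of the numbers. On energies, unless something else is named, an energy here is an electronic energy at B3LYP-D3(BJ)/def2-SVP in the gas phase, and a barrier is counted from the minimum at the reactant end of the path. On bonding, the bond orders are of Wiberg's kind, in the IAO basis.

The place to look near the start of the stretch is the gap between the chain ends C3 and C6, and beside it the ether bond at C7. In the calculation, 4% into the stretch of the path in which the bonds change, the electronic energy at B3LYP-D3(BJ)/def2-SVP in the gas phase stands at 13.1 kcal/mol above the minimum at the reactant end of the path; C6-C3 is 2.78 Å long (bond order 0.03), O1-C7 is 1.48 Å long (0.86).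

Next comes the position of the saddle point. On the computed path the transition state lies at 39% of the stretch of the path in which the bonds change. As to its character, judged by how far the bond changes have come, the transition state is early. For the two bonds there, at the transition state, C6-C3 is less advanced than O1-C7. On the course of the changes, along the path the bonds change in one stage.

Beyond the saddle point the same two distances are worth a second look, and so are the two bond orders side by side. The optimised path has it that 49% into the stretch of the path in which the bonds change, the electronic energy at B3LYP-D3(BJ)/def2-SVP in the gas phase stands at 22.0 kcal/mol above the minimum at the reactant end of the path; C6-C3 is 2.29 Å long (bond order 0.36), O1-C7 is 1.97 Å long (0.34).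

Each of the two bonds also has its own midpoint of change. For the breaking bond, O1-C7 reaches half of its change at 40% of the stretch of the path in which the bonds change. For the forming bond, C6-C3 reaches half of its change at 58% of that stretch.

What remains is the height of the saddle point. The path's own level yields a barrier in electronic energy above the minimum at the reactant end of the path at B3LYP-D3(BJ)/def2-SVP in the gas phase that comes to 23.3 kcal/mol. A single-point energy on the same geometries gives a barrier in electronic energy above the minimum at the reactant end of the path at ωB97M-V/def2-TZVP//B3LYP-D3(BJ)/def2-SVP in the gas phase that comes to 29.3 kcal/mol.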